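Student: Which bonds change when this small molecule comes apart into two, and how high is the barrier of that step?

Tutor: Begin with the drawing: `C[NH:1][CH2:7][N:9](O)[CH:2]=O>>O[N:9]=[CH2:7].C[NH:1][CH:2]=O`. A class here gathers steps in which the same bonds change; in this step a carbon-nitrogen bond forms, two carbon-nitrogen bonds break and a carbon-nitrogen single bond becomes a double bond; its fellow members are steps that start from one molecule, from a public data set, recomputed here. The class takes in which changing bonds share an atom and leaves out all else in a structure; in size the members go up to 10 non-hydrogen atoms.

Now read off the groups at the reacting atoms. N1 bears a methyl group and one hydrogen, and its third bond runs to the methylene carbon C7. C7 links N1 to N9, with a single carbon standing between the two nitrogens. N9 carries three groups: C7, a hydroxyl group and the formyl carbon C2. C2 bears one hydrogen and a double-bonded oxygen, and its one bond to a nitrogen is N9-C2.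

Next come the changes. C2 changes its nitrogen: N9-C2 breaks and N1-C2 forms as a new bond. C7-N1 breaks too, and C7-N9 rises to a double bond. At the saddle point the reacting atoms N1, C2, N9 and C7 form a ring of four atoms. In one product N1 now bears the formyl group beside its methyl group and hydrogen; in the other, C7 is a methylene end doubly bonded to N9, which bears the hydroxyl group.

The two barriers told here count from the minimum at the reactant end of the path; in this class one molecule passes through the saddle point; all at B3LYP-D3(BJ)/def2-SVP in the gas phase, the geometries and harmonic frequencies too. The zero-point energy is the vibrational energy left at absolute zero; the saddle point's share less the starting point's is added to the electronic barrier. The electronic barrier of this step, 55.0 kcal/mol, becomes 53.0 kcal/mol with zero-point energy: the correction amounts to -2.0 kcal/mol. Among 156 steps of this class the correction runs from -3.6 kcal/mol to -1.6 kcal/mol in four cases of five, with -2.5 kcal/mol as its median; the step told here lies inside that range. To estimate a further step of this class, take 2.5 kcal/mol off its electronic barrier and expect to be within 1.1 kcal/mol, as for at least four in five counted steps. Applied here the rule yields 52.5 kcal/mol, the calculation 53.0 kcal/mol; that leaves 0.5 kcal/mol, which is inside the margin.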